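`O=[C:7]1[CH:1]=[C:6](C2OCCO2)[C@@H:2]1Cl`

How high is the barrier for opening this chlorinated ring, and which of the possible numbers should I quote?

Start with what the drawing shows. The reactant has a four-membered carbon ring that carries a carbonyl group. C2 bears the chlorine and one hydrogen, and it is bonded to the carbonyl carbon C7. C6 bears a dioxolane ring, is bonded to C2, and is joined to C1 by the ring double bond. The reaction as drawn is `O=[C:7]1[CH:1]=[C:6](C2OCCO2)[C@@H:2]1Cl>>O=[C:7]=[CH:1]/[C:6](C1OCCO1)=[CH:2]\Cl`.

As drawn, from left to right, this step is an electrocyclic ring opening of a cyclobutenone to a vinylketene.

C7-C2 breaks, C7-C1 rises to a double bond, C6-C2 rises to a double bond, and C1-C6 drops to a single bond.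

From the structures alone, the forecaster reasoned that stretching C7-C2 would be the main cost. The forecaster thought that the chlorine on C2 would help, because its lone pair could delocalise into the loosening bond. The dioxolane group on C6 was expected to act as a spectator. The forecaster concluded that the barrier would lie somewhat below that of the parent ring. It reasoned that the ketene would largely cancel what opening the ring releases. It expected the opening to be slightly uphill.

Now we can turn to the calculation. For everything that comes next, energies are given in electronic energy at ωB97M-V/def2-TZVP//B3LYP-D3(BJ)/def2-SVP in the gas phase, unless something else is named, and a barrier is counted from the reactant at its lowest located minimum. The saddle point stands at a barrier of 34.3 kcal/mol in electronic energy above the reactant at its lowest located minimum at ωB97M-V/def2-TZVP//B3LYP-D3(BJ)/def2-SVP in the gas phase.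

The blind forecast of 27.0 kcal/mol for the barrier in electronic energy above the reactant at its lowest located minimum at ωB97M-V/def2-TZVP//B3LYP-D3(BJ)/def2-SVP in the gas phase was 7.3 kcal/mol too low.

That same saddle point can be quoted in other kinds of energy, so let us take them one at a time. With zero-point energy counted, the step shows a barrier of 32.5 kcal/mol in electronic energy with zero-point energy above the reactant at its lowest located minimum at ωB97M-V/def2-TZVP//B3LYP-D3(BJ)/def2-SVP in the gas phase. As a shift, going from electronic energy to electronic energy with zero-point energy at B3LYP-D3(BJ)/def2-SVP in the gas phase lowers the barrier, counted from the reactant at its lowest located minimum, by 1.8 kcal/mol.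

Enthalpy comes next, with a barrier of 32.5 kcal/mol in enthalpy above the reactant at its lowest located minimum at ωB97M-V/def2-TZVP//B3LYP-D3(BJ)/def2-SVP in the gas phase. Here going from electronic energy to enthalpy at B3LYP-D3(BJ)/def2-SVP in the gas phase lowers the barrier, counted from the reactant at its lowest located minimum, by 1.7 kcal/mol.

Then comes free energy, where the step has a barrier of 32.3 kcal/mol in free energy (harmonic, 1 atm) above the reactant at its lowest located minimum at ωB97M-V/def2-TZVP//B3LYP-D3(BJ)/def2-SVP in the gas phase. In shift terms, going from electronic energy to free energy (harmonic, 1 atm) at B3LYP-D3(BJ)/def2-SVP in the gas phase lowers the barrier, counted from the reactant at its lowest located minimum, by 1.9 kcal/mol.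

Treating the low modes after Grimme brings a barrier of 32.4 kcal/mol in free energy (low modes after Grimme, 1 atm) above the reactant at its lowest located minimum at ωB97M-V/def2-TZVP//B3LYP-D3(BJ)/def2-SVP in the gas phase.

The standard state of a dissolved species is the reference concentration, a mole per litre, to which its free energy is referred. On that footing the harmonic treatment has a barrier of 32.3 kcal/mol in free energy (harmonic, 1 M) above the reactant at its lowest located minimum at ωB97M-V/def2-TZVP//B3LYP-D3(BJ)/def2-SVP in the gas phase. The Grimme treatment has a barrier of 32.4 kcal/mol in free energy (low modes after Grimme, 1 M) above the reactant at its lowest located minimum at ωB97M-V/def2-TZVP//B3LYP-D3(BJ)/def2-SVP in the gas phase.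

Finally, consider where the step leads. The path ends with a reaction energy of -4.6 kcal/mol in electronic energy between the minima at the two ends of the path at ωB97M-V/def2-TZVP//B3LYP-D3(BJ)/def2-SVP in the gas phase. The geometry method gives a reaction energy of -8.3 kcal/mol in electronic energy between the minima at the two ends of the path at B3LYP-D3(BJ)/def2-SVP in the gas phase. The relaxed species give a reaction energy of -6.0 kcal/mol in electronic energy between the separate, relaxed molecules of the two sides at ωB97M-V/def2-TZVP//B3LYP-D3(BJ)/def2-SVP in the gas phase.

The blind forecast of 4.0 kcal/mol for the reaction energy in electronic energy between the separate, relaxed molecules of the two sides at ωB97M-V/def2-TZVP//B3LYP-D3(BJ)/def2-SVP in the gas phase was 10.0 kcal/mol too high.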